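`CO[C:5]1=[CH:7][CH:4]=[CH:9][CH2:3][S:10](=O)(=O)[CH2:1]1`

A methoxy group sits on C5, next to C1, and two oxygens sit on S10, which is bonded to C1 and to C3: `CO[C:5]1=[CH:7][CH:4]=[CH:9][CH2:3][S:10](=O)(=O)[CH2:1]1>>CO[C:5](/[CH:7]=[CH:4]\[CH:9]=[CH2:3])=[CH2:1].O=[S:10]=O`.

As drawn, from left to right, this step is a cheletropic loss of sulfur dioxide from a 2,7-dihydrothiepine 1,1-dioxide to a hexa-1,3,5-triene whose middle double bond is cis along the chain.

What does each side hold? The left side is one molecule, a seven-membered ring with sulfur as its one ring atom other than carbon. The right side holds two molecules: the open chain `C=C/C=C\C(=C)OC` and sulfur dioxide, `O=S=O`.

Which bonds are gone? C3-S10 and C1-S10 break, and the ring opens at S10. On the right side S10 keeps both of its oxygens and is bonded to no carbon.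

Which bonds are new? No two atoms that stand apart on the left side are joined by a new bond on the right. The change among the carbons lies in where the double bonds are drawn: C3-C9, C4-C7 and C5-C1 each rises to a double bond, and C9-C4 and C7-C5 each drops to a single bond.

What sits at the two carbons that lose sulfur? C1 and C3 are methylene carbons on the left side, and on the right side they are the two methylene ends of the chain. C1 is doubly bonded to the carbon with the methoxy group, and C3 to a carbon that bears one hydrogen.

Everything here is at B3LYP-D3(BJ)/def2-SVP in the gas phase, the geometries and harmonic frequencies too; a reaction energy here is the product side's energy less the reactant side's, taken between the separate, relaxed molecules of the two sides; throughout this class one molecule becomes two; 298.15 K, every species an ideal gas at 1 atm.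

The electronic reaction energy of this step, 12.8 kcal/mol, becomes -5.0 kcal/mol in free energy: the correction amounts to -17.8 kcal/mol.

-15.1 kcal/mol is the entropy term by itself: splitting one molecule into two trades vibration for translation and rotation; the remaining -2.7 kcal/mol of the correction comes from zero-point energy and thermal enthalpy.

Whatever the class, over 8,144 computed steps in which one molecule becomes two, the largest with 24 non-hydrogen atoms, the correction has a median of -15.1 kcal/mol, and four in five lie between -17.1 kcal/mol and -13.3 kcal/mol; where no class is known, take 15.1 kcal/mol off the electronic reaction energy and keep a margin of 2.0 kcal/mol. The margin is too narrow for some kinds of splitting, though, which take off about 18 kcal/mol.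

The 137 steps counted for this class have their median correction at -18.0 kcal/mol, and four in five of the corrections lie between -18.7 kcal/mol and -17.6 kcal/mol; this step lies inside that range.

For a further step of the class: take 18.0 kcal/mol off its electronic reaction energy to obtain the one in free energy; margin 0.7 kcal/mol (how far that range reaches from its median); it is the correction's spread that the margin measures: how accurate the reaction energy is at this level is another matter.

This step by the coarser rule: -2.3 kcal/mol, against -5.0 kcal/mol from the calculation, a gap of 2.7 kcal/mol, outside that rule's margin of 2.0 kcal/mol.

By the class's median, 12.8 kcal/mol less 18.0 kcal/mol, the estimate for this step is -5.2 kcal/mol: a gap of 0.2 kcal/mol to the computed -5.0 kcal/mol, inside the class's margin of 0.7 kcal/mol; here the class's rule comes nearer. With the geometries unchanged, a better level, ωB97M-V/def2-TZVP, gives this step an electronic reaction energy of +21.4 kcal/mol. In free energy that makes +3.6 kcal/mol, which is uphill, not downhill.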